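`Cc1ccc([C:4]2=[CH:2][CH2:3][S:7](=O)(=O)[C@@H:1]2C)cc1`

Take nothing on trust and start with the drawing. C1 bears a methyl group and a hydrogen, and it is joined to S7 and to C4. C4 bears a para-methylphenyl ring and is double-bonded to C2. C3 is a methylene end between C2 and S7, and S7 carries two oxygen atoms. The ring of the reactant has five members. The step as drawn is `Cc1ccc([C:4]2=[CH:2][CH2:3][S:7](=O)(=O)[C@@H:1]2C)cc1>>Cc1ccc(/[C:4]([CH:2]=[CH2:3])=[CH:1]\C)cc1.O=[S:7]=O`.

The step drawn here, read from left to right, is a cheletropic loss of sulfur dioxide from a 3-sulfolene to a diene.

C3-S7 and C1-S7 break, and S7 leaves with its two oxygen atoms. C3-C2 and C4-C1 rise to double bonds, while C2-C4 drops to a single bond.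

The forecaster reasoned that both carbon-sulfur bonds would break through a single transition state. It expected one stage and no diradical intermediate. The forecaster reasoned that the methyl group on C1 and the conjugation through C4 to the arene would stabilize the character developing at C1, but it was mistaken about the arene, which sits on the middle carbon of the C1-C4-C2 allyl unit and cannot delocalize a charge or radical at C1. It expected C1-S7 to be the weaker bond and to change before C3-S7. The forecaster judged that the products would lie above the reactant in electronic energy. It reasoned that the forming diene would have to become planar before the sulfur departed, and it expected a late transition state. The forecaster reasoned that the aryl group on C4 and the methyl group on C1 would lower the barrier somewhat from that of simple cyclic sulfones.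

So much for the reasoning; now the test. What follows is electronic energy at B3LYP-D3(BJ)/def2-SVP in the gas phase wherever nothing else is named, with each barrier counted from the minimum at the reactant end of the path. Bond orders are Wiberg bond orders in the IAO basis.

Take C3-S7 and C1-S7: where do they stand on the climb? At 26% of the stretch of the path in which the bonds change the electronic energy at B3LYP-D3(BJ)/def2-SVP in the gas phase is 13.2 kcal/mol above the minimum at the reactant end of the path, with C3-S7 at 2.06 Å (bond order 0.58), C1-S7 at 1.98 Å (0.62).

Where does the transition state lie? The transition state lies at 50% of the stretch of the path in which the bonds change. As to that position, the blind forecast that the transition state would be late does not hold: judged by how far the bond changes have come, the transition state is central.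

How high is it? The calculation gives a barrier in electronic energy above the minimum at the reactant end of the path at B3LYP-D3(BJ)/def2-SVP in the gas phase that comes to 19.9 kcal/mol. Beside it stands a barrier in electronic energy above the minimum at the reactant end of the path at ωB97M-V/def2-TZVP//B3LYP-D3(BJ)/def2-SVP in the gas phase that comes to 32.9 kcal/mol. The blind forecast of 31.0 kcal/mol for the barrier in electronic energy above the minimum at the reactant end of the path at B3LYP-D3(BJ)/def2-SVP in the gas phase came out 11.1 kcal/mol too high.

Do C3-S7 and C1-S7 change together, or one after the other? C3-S7 is half changed at 43% of the stretch of the path in which the bonds change, and C1-S7 is half changed at 51% of that stretch. The blind forecast that C1-S7 would change before C3-S7 along the path has the numbers leaning against it: they put C3-S7 ahead, though not by enough on every measure for a firm call.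

And the shape of the whole path? The forecast that the path would run in one stage holds: the path has a single stage.

Past the saddle point, what remains of C3-S7 and C1-S7? At 74% of the stretch of the path in which the bonds change the electronic energy at B3LYP-D3(BJ)/def2-SVP in the gas phase is 14.8 kcal/mol above the minimum at the reactant end of the path, with C3-S7 at 2.69 Å (bond order 0.10), C1-S7 at 2.46 Å (0.18).

The point at 74% of that stretch is not the path's end: its energy stands 12.4 kcal/mol above the minimum at the product end of the path. The calculation finds a 2.4 kcal/mol reaction energy in electronic energy between the minima at the two ends of the path at B3LYP-D3(BJ)/def2-SVP in the gas phase. B3LYP-D3(BJ)/def2-SVP puts this step's reaction energy too low: on the same geometries ωB97M-V/def2-TZVP gives +15.5 kcal/mol.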